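A: On seeing `c1c([N+](=O)[O-])cccc1-n1nnc([C:9]2[C@@H](O)[C@@H](C[C:1]([CH:3]=2)O)O)c1.O(C([CH:4]=[CH2:6])=O)C>>c1c(-n2cc(nn2)[C:9]2[C@H]([C@H](O)C[C@:1]([CH:3]=2)(O)[CH2:6][CH:4]C(=O)OC)O)cccc1[N+](=O)[O-]`, the forecaster thought of a radical at C1 attacking C6 of the methyl acrylate.

B: What does the drawing alone fix?

A: C1-C6 forms and C6-C4 drops to a single bond. C1 keeps its hydroxy group, and C4 bears the ester group. In kind, the step is an attack of a carbon radical on an alkene bearing an acceptor group.

B: What would make that attack easy?

A: The forecaster reasoned that the hydroxy group and the tertiary character would make C1 electron-rich. It argued that the electron-poor acrylate should draw charge from the radical, and that this charge transfer should lower the barrier.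

B: And what would work against it?

A: The forecaster judged the radical to be allylic, with spin shared between C1 and C9. It thought the triazole on C9 would spread the spin further. Forming the new bond should give up that delocalisation, and the ester-stabilised radical on C4 should recover only part of it.

B: What would that do to the energy of the step?

A: The forecaster concluded that the step should be only moderately exothermic, and it reasoned that the barrier should be correspondingly higher.

B: And the contacts between the partners?

A: It expected the contacts among the ester group, the hydroxy groups and the aromatic rings to be partly lost in the ordered transition state, which would add to the barrier.

B: What about the forming bond?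

A: The forecaster argued that a less exothermic step should bring the transition state somewhat later than for a simple alkyl radical, and that C1-C6 should be shorter there.

B: Where do the calculated values come from?

A: The measure is gas-phase electronic energy, from the partners' complex. Structures and energies rest on the neural network potential OrbMol v2.

B: How high does the barrier lie?

A: The calculation shows a 17.9 kcal/mol barrier. The blind guess of 13.0 kcal/mol for the barrier was 4.9 kcal/mol too low. The start is one located arrangement of the partners, in one conformer, which need not be the lowest.

B: And the energy of the step itself?

A: Next comes a reaction energy of -1.4 kcal/mol, between the minima at either end.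

B: What do the bonds look like in the reactants?

A: The optimised structures have a C6-C4 distance of 1.32 Å in the path's first minimum, a C3-C1 distance of 1.36 Å in the path's first minimum and a C9-C3 distance of 1.40 Å at the path's reactant end.

B: And in the product?

A: The optimised product has C1-C6 measuring 1.55 Å at the end of the path and a C6-C4 distance of 1.48 Å at the end of the path. Beside them stand a C3-C1 distance of 1.51 Å at the product end and a C9-C3 distance of 1.33 Å at the product end.

B: Now the transition state.

A: Its structure shows C6-C4 at 1.37 Å at the transition state, a C3-C1 distance of 1.44 Å in the transition structure and a C9-C3 distance of 1.35 Å at the saddle point.

B: And the new bond?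

A: The computed structure has C1-C6 measuring 2.11 Å in the transition state. The forecast of 2.22 Å for C1-C6 ended up 0.11 Å too long. The potential stands in for ωB97M-V with def2-TZVPD.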